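Which bonds have to be made and broken, and between which labelled atoms, in `CC[C:5](=[O:4])/[CH:6]=[C:2](/C)[O:8][CH:7]=O>>CC/[C:5]([O:4][CH:7]=O)=[CH:6]/[C:2](C)=[O:8]`?

The step drawn here, read from left to right, is a 1,5-shift of an acyl group between the two oxygens of an enol ester of a 1,3-dicarbonyl compound.

What does the starting molecule hold? The reactant `CC[C:5](=[O:4])/[CH:6]=[C:2](/C)[O:8][CH:7]=O` has a backbone of six carbons. C5 is a ketone carbon: it is double-bonded to O4 and carries an ethyl group. C5 is joined to C6, and C6 is double-bonded to C2. C2 carries a methyl group and O8. O8 is joined to C7, which carries one hydrogen and a doubly bonded oxygen of its own. The acyl group of this step is therefore a formyl group, and it stands on O8.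

What does the product hold? The product `CC/[C:5](=[CH:6]/[C:2](C)=[O:8])[O:4][CH:7]=O` has the same backbone of six carbons, with the formyl group now on O4. O4 is singly bonded to C5, C5 is double-bonded to C6, and C2 is a ketone carbon double-bonded to O8. The ethyl group stays on C5 and the methyl group stays on C2. The two ends of the backbone differ, so the product is a different compound from the reactant, and an isomer of it.

Which bonds change? O4-C7 forms as a new bond, and O8-C7 breaks. In the same step, C5-C6 rises to a double bond and C2-O8 rises to a double bond, while O4-C5 drops to a single bond and C6-C2 drops to a single bond. Read along the atoms O4, C5, C6, C2 and O8, the bonds run double, single, double, single in the reactant and single, double, single, double in the product.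

What sits on the reacting atoms? C5 bears the ethyl group, C2 bears the methyl group, and C6, between them, bears one hydrogen. C7 keeps its hydrogen and its doubly bonded oxygen from one end of the step to the other.

Counted from the minimum at the reactant end of the path, the energies are electronic, at B3LYP-D3(BJ)/def2-SVP in the gas phase; how far a bond has come is measured by the share made of its change in Wiberg bond order from end to end of the path. This step's barrier is 11.4 kcal/mol and its reaction energy +0.6 kcal/mol. At the saddle point O4-C7 measures 1.68 Å (bond order 0.53) and O8-C7 measures 1.68 Å (bond order 0.54).

The 73 steps of its class, computed alike, have a median of 50% for how far the two forming and breaking bonds have come at the saddle point, and eight of ten lie between 49% and 51%; here it is 50% on the mean: this step lies at that median. Of these steps the half with a reaction energy of +0.3 kcal/mol or under has its saddle points at a median of 50%, the other half at 51%: within a point of each other: in this class the two halves do not part; this step is of the half with the higher reaction energies. Three classes, computed alike and ordered by their median reaction energies, each with that median and, behind it, the median of how far the bonds have come at its saddle points: 1,461 steps of the kind a 1,3-dipolar cycloaddition of a nitrile oxide to an alkene: -34.6 kcal/mol, 26%; 2,117 steps of the kind a Claisen-type [3,3]-sigmatropic rearrangement of an allyl vinyl or allyl aryl ether, sulfide or amine: -16.3 kcal/mol, 44%; this step's own class, 73 steps: +0.3 kcal/mol, 50%. Eight of ten or more of the steps of this step's class keep within one point of its median; allow for as much on a next step of the class. At the more reliable ωB97M-V/def2-TZVP the median reaction energy for the 1,3-dipolar cycloaddition of a nitrile oxide to an alkene would be about -45 kcal/mol in place of -34.6 kcal/mol.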